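`[CoH:4]<-1(<-[P:1](c2ccccc2)(c2ccccc2)c2ccccc2)(<-[C-:5]#[O+])(<-[C-]#[O+])<-[CH2:6]=[CH:3]1Cc1c(n2c(nc(c2)-c2oc(C)nn2)nc1OC)C`

I start with what does not move. The triphenylphosphine stays on the cobalt. The carbon monoxide ligands stay too. The fused heteroaromatic ring system with its methyl oxadiazole stays as well, hanging from a methylene on C3. Now the step itself.

`[CoH:4]<-1(<-[P:1](c2ccccc2)(c2ccccc2)c2ccccc2)(<-[C-:5]#[O+])(<-[C-]#[O+])<-[CH2:6]=[CH:3]1Cc1c(n2c(nc(c2)-c2oc(C)nn2)nc1OC)C>>[Co:4](<-[C-:5]#[O+])(<-[C-]#[O+])([CH2:6][CH2:3]Cc1c(C)n2cc(-c3nnc(o3)C)nc2nc1OC)<-[P:1](c1ccccc1)(c1ccccc1)c1ccccc1`

Arrows mark ligand atoms that lend electrons to the metal, and arrows from neighbouring carbons stand for one side-on hold. I read the metal first. In the starting complex Co4 bears triphenylphosphine and two carbon monoxide ligands. H4 sits on Co4 as well, and C3-C6 is the alkene held side-on. The drawing shows an insertion of an alkene into a cobalt-hydrogen bond that gives the linear alkyl. In the end drawing C6 is bonded to Co4 and C3 carries the former H4. C3-H4 forms, and Co4-H4 and Co4-C3 pass into an agostic contact. At the end H4 and C3 are held by Co4 in an agostic contact, which the drawing omits. How does the hydrogen stand before it moves? At the start the alkene is already lined up with the bond from Co4 to H4. On Co4, P1 starts opposite H4, and at the end it still stands opposite H4. The method next. The neural network potential OrbMol v2 gave both energies and geometries; OrbMol v2 imitates ωB97M-V/def2-TZVPD, and a small network trained at this level on similar steps corrected both geometries and energies. All three points were treated as singlets.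

The forecaster was given the structures, the type of step, the method and a remark on the start, and no number. The forecaster read the start as a hydride with no open site and reasoned that, with the alkene in line with the metal-hydrogen bond, little reorganisation was needed: H4 had only to slide across to C3 while C6 tightened onto Co4, through a compact saddle point. It expected a low barrier, since the spherical orbital of hydrogen can bond in two directions at once. It judged that the electron-rich phosphine opposite H4 made that hydrogen somewhat more hydridic and steadied the start a little through back-donation to the alkene, while the carbonyls kept the metal electrophilic enough for the transfer. It reasoned that the large substituent on C3 sat away from the metal on the linear path and would count for little. It expected the exchange of bonds to pay, despite the lost ligand contact, with a neighbouring carbon-hydrogen bond at C3 partly filling the open site and the net step mildly downhill. It judged that a low barrier and a slightly exothermic step placed the saddle point fairly early, with Co4-H4 stretched only a little and C3-H4 still long.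

Time for the calculation. How far has H4 gone? C3-H4 is 1.65 Å at the transition state and 1.22 Å after the step. Does the hold of Co4 on H4 give way? At the transition state Co4-H4 measures 1.50 Å; it is 1.47 Å before the step and 1.65 Å after the step. What does Co4 do with C3? Before the step Co4-C3 is 2.26 Å, at the transition state 2.16 Å, after the step 2.17 Å. I set the forecast beside these. On C3-H4 in the transition state the forecaster said 1.66 Å, which is 0.01 Å too long. The guess of 1.54 Å for Co4-H4 at the saddle ended up 0.04 Å too long. What angle does H4 make at the top? At the saddle point the angle Co4-H4-C3 comes to 86°. And the alkene carbons? Before the step C3-C6 is 1.36 Å, at the transition state 1.40 Å, after the step 1.48 Å. What about C6 on the metal? At the saddle point Co4-C6 is 2.07 Å, after the step 1.96 Å. The phosphine? Before the step Co4-P1 is 2.20 Å, at the saddle point 2.17 Å, after the step 2.14 Å. A carbonyl? Co4-C5 moves from 1.77 Å before the step to 1.79 Å at the saddle point and to 1.82 Å after the step.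

Energies next. Energies are gas-phase electronic energy, counted from the starting minimum. I get a 2.0 kcal/mol barrier. The barrier is that of one initial conformer. The guess for the barrier, 7.0 kcal/mol, came out 5.0 kcal/mol too high. The second minimum sits 2.5 kcal/mol below the first. For the end minus the start the guess came to -4.0 kcal/mol, 1.5 kcal/mol too low. I note a return barrier of 4.5 kcal/mol. I finish with the edges of the picture. One barrier of the step, forward or back, lies near the method's error. Zero-point energy is missing from the electronic energies, and a hydrogen moves in this step. Forms with the ligands rearranged were not computed. No other reactive group of the molecule was tried. The calculation did not choose which carbon ends on cobalt; the drawing set it.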